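The reaction as drawn: `CO[C:7](/[CH:9]=[N:2]/C)=[N+:6]=[N-:3]>>CO[c:7]1[cH:9][n:2](C)[n:3][n:6]1`. The step drawn here, read from left to right, is a ring closure of an alpha-diazoimine to a 1,2,3-triazole.

C7 carries a methoxy group through its oxygen. It also carries the diazo unit: a double bond runs from C7 to N6, which bears the formal positive charge, and N6 is joined in turn to the terminal N3, which bears the formal negative charge. The third substituent on C7 is C9, a carbon with one hydrogen. C9 is the carbon end of the imine, double-bonded to N2, and N2 bears a methyl group. The reactant thus holds an open chain of five heavy atoms, running N3, N6, C7, C9, N2. The two ends of that chain are N3 and N2: N3 has N6 as its only neighbour, and N2 has C9 and the methyl carbon as its neighbours. In the reactant the two ends share no bond.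

One bond is new in this step: N2-N3 forms and joins the two ends of the chain. No bond breaks as drawn. The product is a neutral five-membered ring of C7, C9, N2, N3 and N6, with the formal charges of the reactant gone. Read in one alternating form of that ring, N2-C9 and C7-N6 each drop to a single bond and C9-C7 rises to a double bond. N6-N3 remains a ring bond. The methoxy group stays on C7, the methyl group on N2 and the hydrogen on C9.

Both barriers are electronic energies in the gas phase, counted from the reactant at its lowest located minimum, on geometries from B3LYP-D3(BJ)/def2-SVP. +1.3 kcal/mol: by so much this step's barrier moves from B3LYP-D3(BJ)/def2-SVP, 6.0 kcal/mol, to B3LYP-D3(BJ)/def2-TZVP, 7.3 kcal/mol. That move has a median of +1.0 kcal/mol in its class (65 steps computed alike) and runs from +0.4 kcal/mol to +1.3 kcal/mol in eight of ten: this step lies at the upper edge of that span. Add the class's median to a barrier at B3LYP-D3(BJ)/def2-SVP: in eight of ten or more of these steps the sum lay within 0.6 kcal/mol of the barrier at B3LYP-D3(BJ)/def2-TZVP; on a next step of the class allow for as much. This step's own sum, 7.0 kcal/mol, misses its barrier at B3LYP-D3(BJ)/def2-TZVP by 0.3 kcal/mol: within the allowance; taken as it is, the barrier at B3LYP-D3(BJ)/def2-SVP misses that at B3LYP-D3(BJ)/def2-TZVP by 1.3 kcal/mol; this step is one of the 65 steps counted.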